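Notes to self on the carbon shift in `CC(O)C(C)(C)N=O`. What the forecaster could see was the pair of drawn structures, the list of bonds that change, and the method that was going to be used. What it did not see was any energy, any length or any bond order from the calculation. Everything in the next paragraphs is therefore reasoning from the drawing alone.

The drawing first, with labels: `C[CH:3](O)[C:5](C)(C)[N:8]=[O:1]>>C[C@@H:3](O)[N+:8]([O-:1])=[C:5](C)C`. C3 is the carbon that carries a hydroxyl group, a methyl group and one hydrogen. C5 is the neighbouring carbon with two methyl groups, and it also bears the nitroso group, N8 doubly bonded to O1. In the product `C[C:5](C)=[N+:8]([O-:1])[C@@H:3](C)O` the carbinol carbon has moved over to nitrogen. C3-N8 forms. C5-C3 breaks. As drawn, C5-N8 rises to a double bond and N8-O1 drops to a single bond, with a formal plus on N8 and a formal minus on O1. C3, C5 and N8 make up a three-membered ring at the transition state, and O1 hangs outside it.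

Now the forecast. The forecaster pictured C3 bridging C5 and N8 while it migrates. It mistakenly assumed that the nitroso group lacks an empty orbital to receive the migrating carbon, though the group has an empty, low-lying π* orbital, and so it reasoned that the bridged arrangement should cost a great deal of energy. The forecaster thought that the hydroxyl and methyl groups on C3 would help that carbon carry some positive character. It reasoned that the two methyl groups on C5 would stabilise the carbon that goes trigonal, and that these effects should bring the barrier down somewhat. For the geometry, the forecaster pictured the new bond to nitrogen as stretched but engaged, and it expected the old carbon-carbon bond to be stretched a little further. The migrating carbon would then sit about equally distant from its old and new partners. The forecaster reasoned that the step should release a moderate amount of energy and that both bonds would be about midway through their change, so it expected a central transition state.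

On to what the calculation has. The saddle point carries a single imaginary frequency of 348i cm-1, so there is one mode to follow, and the path has a single stage. Geometry comes next, bond by bond. The old bond starts with C5-C3 at 1.56 Å at the reactant end of the path. The optimised saddle point has C5-C3 at 2.44 Å at the transition state. For this distance, the forecast of 2.00 Å for C5-C3 came out 0.44 Å too short. The new bond is the other side of the triangle, and here the structure shows C3-N8 at 2.19 Å. The forecast of 1.90 Å for C3-N8 came out 0.29 Å too short. For reference, the finished bond has C3-N8 at 1.53 Å at the product end of the path.

How far along is each bond? A convention is needed here: the bond orders are of Wiberg's kind, in the IAO basis and the charges are IAO charges, at B3LYP-D3(BJ)/def2-SVP. The saddle point shows a C5-C3 bond order of 0.24 at the transition state and a C3-N8 bond order of 0.25. Expressed as progress, C5-C3 has made 75% of its change in bond order, while C3-N8 has made 28% of its change in bond order. Against the forecaster's guess that both bonds would be about midway, C5-C3 is further along and C3-N8 is less far along. The two bonds that only change order stand at a C5-N8 bond order of 1.39 and an N8-O1 bond order of 1.40. In the averaged measure, on average the two forming and breaking bonds stand at 51% of their change in bond order. On where the saddle point lies along the path, the blind forecast that the transition state would be central holds: the transition state is central.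

Energies come at the end. The convention for them: what follows is electronic energy at ωB97M-V/def2-TZVP on geometries from B3LYP-D3(BJ)/def2-SVP in the gas phase wherever nothing else is named, with each barrier counted from the minimum at the reactant end of the path. Between the two ends the calculation finds a -8.7 kcal/mol reaction energy in electronic energy between the minima at the two ends of the path at ωB97M-V/def2-TZVP//B3LYP-D3(BJ)/def2-SVP in the gas phase. The climb to the three-membered saddle point comes out as a barrier of 45.9 kcal/mol in electronic energy above the minimum at the reactant end of the path at ωB97M-V/def2-TZVP//B3LYP-D3(BJ)/def2-SVP in the gas phase. Regarding that height, the blind forecast of 40.0 kcal/mol for the barrier in electronic energy above the minimum at the reactant end of the path at ωB97M-V/def2-TZVP//B3LYP-D3(BJ)/def2-SVP in the gas phase came out 5.9 kcal/mol too low.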